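Let me look at the drawing: `O=[C:5]1[C@@H:10]2[C:1](c3ccccc3)=[CH:7][C@H:8]([O:6]1)[C:11](CO)=[CH:3]2>>O=[C:5]=[O:6].OC[c:11]1[cH:8][cH:7][c:1](-c2ccccc2)[cH:10][cH:3]1`.

The forecaster thought at once of the bridge: C5 and O6 would leave as carbon dioxide, and the six carbons left behind would close into a benzene ring.

As drawn, from left to right, this step is a retro-Diels-Alder loss of carbon dioxide from the bicyclic adduct of a 2-pyrone and an alkyne.

I stay with the drawing and count. On the left stands a ring of six carbons: C10, C1, C7, C8, C11 and C3. Double bonds join C1 to C7 and C3 to C11. C5 and O6 bridge that ring between C10 and C8. C5 also carries a doubly bonded oxygen. C1 carries the phenyl group and C11 carries the hydroxymethyl group. Two bonds break: C10-C5 and C8-O6. Both are single bonds of the bridge.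

Now I follow the forecaster step by step. The forecaster reasoned that the new ring and a stable, linear leaving molecule would repay the loss of those two single bonds. The step should then be very strongly exothermic. From that driving force the forecaster inferred an early transition state. Both breaking bonds would then be stretched only moderately at the top. The two bonds should also differ. The forecaster argued that C8-O6 would be the weaker bond, and that the lone pairs on O6 would help it go. It should therefore stretch further than C10-C5. The height came next. The forecaster reasoned that two single bonds would still have to be partly broken before the new ring paid anything back, and that this cost would set the barrier. The phenyl group and the hydroxymethyl group should help a little.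

That is the whole forecast. I write it down and turn to the calculation.

I begin at the saddle point. It has a single imaginary frequency of 526i cm-1. I want the two distances, one at a time.

I take the carbon-carbon bond. The path starts from a C10-C5 distance of 1.55 Å at the reactant end of the path and arrives at a C10-C5 distance of 1.72 Å at the transition state. The forecast of 2.05 Å for C10-C5 came out 0.33 Å too long.

Now the carbon-oxygen bond. The path starts from a C8-O6 distance of 1.47 Å at the reactant end of the path and arrives at a C8-O6 distance of 1.94 Å at the transition state. The forecast of 2.25 Å for C8-O6 came out 0.31 Å too long.

Geometry done. Next, energy. The level is B3LYP-D3(BJ)/def2-SVP in the gas phase and the energies are given in electronic energy, unless something else is named; a barrier is counted from the reactant at its lowest located minimum. I fix the two ends of the step and settle that number. The optimised molecules have a -44.7 kcal/mol reaction energy in electronic energy between the separate, relaxed molecules of the two sides at B3LYP-D3(BJ)/def2-SVP in the gas phase.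

Now the height, one method at a time. One value is a barrier of 13.3 kcal/mol in electronic energy above the reactant at its lowest located minimum at B3LYP-D3(BJ)/6-31G(d)//B3LYP-D3(BJ)/def2-SVP in the gas phase. Another is a barrier of 12.7 kcal/mol in electronic energy above the reactant at its lowest located minimum at B3LYP-D3(BJ)/def2-TZVP//B3LYP-D3(BJ)/def2-SVP in the gas phase. A third is a barrier of 18.0 kcal/mol in electronic energy above the reactant at its lowest located minimum at ωB97X-D/6-311+G(d,p)//B3LYP-D3(BJ)/def2-SVP in the gas phase. The value I came for is a barrier of 14.3 kcal/mol in electronic energy above the reactant at its lowest located minimum at B3LYP-D3(BJ)/def2-SVP in the gas phase. The blind forecast of 24.0 kcal/mol for the barrier in electronic energy above the reactant at its lowest located minimum at B3LYP-D3(BJ)/def2-SVP in the gas phase came out 9.7 kcal/mol too high.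

Does a continuum medium move that height? I check two cases. Going from the gas phase to a conductor-like polarizable continuum model of acetonitrile at B3LYP-D3(BJ)/def2-SVP, in electronic energy, lowers the barrier, counted from the reactant at its lowest located minimum, by 1.1 kcal/mol. Going from the gas phase to the SMD (solvation model based on density) continuum model of toluene at B3LYP-D3(BJ)/def2-SVP, in electronic energy, moves the barrier, counted from the reactant at its lowest located minimum, by 0.4 kcal/mol, which counts as about the same.

One question remains: how far have the bonds come at the top? The charges are IAO charges and the bond orders are of Wiberg's kind, in the IAO basis. The saddle point has a bond order of 0.68 for C10-C5 at the transition state and a bond order of 0.44 for C8-O6. Around the ring I note a bond order of 1.61 for C1-C7 and a bond order of 1.69 for C3-C11. In the departing bridge I note a bond order of 1.39 for O6-C5.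

I put those into progress along the path. C10-C5 stands at 25% of its change in bond order. C8-O6 stands at 51% of its change in bond order. On average the two breaking bonds stand at 38% of their change in bond order. The path runs in one stage. The blind forecast that the transition state would be early holds: this is an early transition state.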